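The forecaster saw two drawn molecules, `C[S-:6]` and `[Br:2][CH2:3]C1CC1`, and the list of bonds that change. It saw no energy, no optimised geometry and no frequency. In the drawing a sulfur atom with a formal negative charge carries one methyl group, and a methylene carbon carries a bromine and is joined to a three-membered ring. S6-C3 forms and C3-Br2 breaks, which leaves a thioether and a bromide ion. For what comes below, partner A is `C[S-:6]`, which bears S6, and partner B is `[Br:2][CH2:3]C1CC1`, which bears Br2 and C3.

How high would the barrier be? The forecaster reasoned that sulfur would approach C3 opposite the bromine. It thought a soft thiolate and a bromide leaving group should keep the intrinsic barrier low. The forecaster argued that a polar medium would stabilise the small anion over the charge-dispersed transition state, and that this should add to the barrier. It judged the ring, which is attached to C3 but leaves that carbon unbranched, to be a neighbour that would get in the way about as an ordinary primary alkyl group would, and it thought the ring might even help a little.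

How long would the two bonds be at the top? The forecaster expected both to be stretched by like amounts over their equilibrium lengths. It reasoned that such a nucleophile and such a leaving group should change their bonds evenly, and so it guessed a central transition state.

Now the geometry. In the calculation the path has a single stage, and the saddle point has a single imaginary frequency of 295i cm-1. The new bond is taken up next: the optimised saddle point has S6-C3 measuring 2.91 Å at the transition state, against S6-C3 measuring 1.84 Å at the product end of the path. On this distance, the blind forecast of 2.40 Å for S6-C3 at the transition state came out 0.51 Å too short.

The bond to bromine is the other question. The path starts with C3-Br2 measuring 2.01 Å at the reactant end of the path, and at the top it shows C3-Br2 measuring 2.44 Å at the transition state. The forecast of 2.45 Å for C3-Br2 came out 0.01 Å too long, which counts as a hit.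

How far have the bonds come? A word on terms: by bond order is meant the Wiberg bond order in the IAO basis, by charge the IAO charge, at B3LYP-D3(BJ)/ma-def2-SVP (with p functions on hydrogen). The saddle point carries a bond order of 0.24 for S6-C3 at the transition state and a bond order of 0.51 for C3-Br2. Counted over both, the two forming and breaking bonds have made 34% of their change in bond order on average. As to where the saddle point lies, the blind forecast that the transition state would be central does not hold: the transition state is early.

What does reaching that shape cost? Here a convention is needed: energies are given in electronic energy with zero-point energy at ωB97M-V/def2-TZVP//B3LYP-D3(BJ)/ma-def2-SVP (with p functions on hydrogen) in a conductor-like polarizable continuum model of acetonitrile, unless something else is named, and a barrier is counted from the separated molecules; the geometries were optimised in that medium too. Split between the two molecules, the 0.0 kcal/mol of electronic energy to distort partner A, the 10.7 kcal/mol of electronic energy to distort partner B and the electronic interaction energy of -5.5 kcal/mol between them add up to the barrier of 5.2 kcal/mol in electronic energy above the separated molecules at B3LYP-D3(BJ)/ma-def2-SVP (with p functions on hydrogen) in a conductor-like polarizable continuum model of acetonitrile.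

The height of the climb is left. The computed result is a 9.2 kcal/mol barrier in electronic energy with zero-point energy above the separated molecules at ωB97M-V/def2-TZVP//B3LYP-D3(BJ)/ma-def2-SVP (with p functions on hydrogen) in a conductor-like polarizable continuum model of acetonitrile. Set against that number, the blind forecast of 12.0 kcal/mol for the barrier in electronic energy with zero-point energy above the separated molecules at ωB97M-V/def2-TZVP//B3LYP-D3(BJ)/ma-def2-SVP (with p functions on hydrogen) in a conductor-like polarizable continuum model of acetonitrile came out 2.8 kcal/mol too high.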